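Start with what sits at the reacting atoms in the drawing: `[CH3:3][OH:4].FC(F)C[CH:8]=[O:1]>>[CH2:3]=[O:4].FC(F)C[CH2:8][OH:1]`. On the left stand two molecules. The first, `[CH3:3][OH:4]`, is methanol: its carbon, C3, carries three hydrogens, one of them H3, and is joined to the hydroxyl oxygen O4, which carries H4. C3 bears no carbon substituent at all. The second, `[O:1]=[CH:8]CC(F)F`, is an aldehyde: its carbonyl carbon C8 carries one hydrogen, the doubly bonded oxygen O1 and a methylene group. That methylene is joined in turn to a difluoromethyl group at the end of the chain. The two fluorines therefore sit on the carbon two bonds away from C8, with none on C8 itself and none on the methylene next to it. O1 carries no hydrogen on the left of the arrow. The step drawn here, read from left to right, is an uncatalysed transfer of two hydrogens from an alcohol to a carbonyl group.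

Now the bookkeeping, atom by atom. Two bonds break and two bonds form. H3 leaves one carbon and arrives on the other: H3-C3 breaks and H3-C8 forms. H4 leaves one oxygen and arrives on the other: O4-H4 breaks and H4-O1 forms. C3-O4 rises to a double bond, and C8-O1 drops to a single bond. One hydrogen thus travels between the two carbons, and the other travels between the two oxygens. No carbon-carbon bond is made or lost, and the chain of the aldehyde stays intact.

On the right of the arrow, `[CH2:3]=[O:4]` is formaldehyde: C3 keeps the two hydrogens that took no part, and O4 carries no hydrogen. The other product, `[OH:1][CH2:8]CC(F)F`, is the alcohol that belongs to the starting aldehyde: C8 now carries the former H3 and its original hydrogen, and O1 carries the former H4. The methylene and the difluoromethyl group pass through unchanged. Each side of the arrow holds one alcohol and one carbonyl compound, and the two carbon skeletons have swapped roles: the one that came in as the alcohol leaves as the carbonyl compound, and the one that came in as the carbonyl compound leaves as the alcohol.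

How far a bond has come means the share that it has made of its change in Wiberg bond order between the path's two ends; energies are electronic, at B3LYP-D3(BJ)/def2-SVP, in the gas phase, counted from the complex of the two partners. 32.1 kcal/mol up to the saddle point, +5.8 kcal/mol from end to end of the path. The saddle point has H3-C8 at 1.34 Å (bond order 0.46), H4-O1 at 1.19 Å (bond order 0.44), H3-C3 at 1.34 Å (bond order 0.47) and O4-H4 at 1.19 Å (bond order 0.43). The 40 steps of its class, computed alike, have a median of 51% for how far the four forming and breaking bonds have come at the saddle point, and eight of ten lie between 47% and 54%; here it is 50% on the mean: this step lies inside that span. These steps split at their median reaction energy, +5.8 kcal/mol: the less uphill half has its saddle points at a median of 50%, the other half at 53%: in this class the bonds have come less far at the saddle points of the less uphill steps; this step is of the less uphill half. Its class beside two others computed alike, in the order of their median reaction energies; each gives that median and the median of how far the bonds have come at the saddle points: a 1,3-dipolar cycloaddition of a nitrile sulfide to an alkene, 662 steps: -34.8 kcal/mol, 27%; a 1,3-dipolar cycloaddition of a nitrone to an alkene, 397 steps: -20.2 kcal/mol, 39%; this step's class, 40 steps: +5.8 kcal/mol, 51%. Eight of ten or more of the steps of this step's class keep within 4 points of its median; allow for as much on a next step of the class; less far the less uphill that next step is. At the more reliable ωB97M-V/def2-TZVP the median reaction energy for the 1,3-dipolar cycloaddition of a nitrile sulfide to an alkene would be about -45 kcal/mol in place of -34.8 kcal/mol.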